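Let's begin with what stays the same in both reactions. The ring partner is `Cc1ccc(=O)oc1` each time, and it meets a terminal alkyne through the same atoms. For the 2-furyl member the reaction is drawn as `C[c:6]1[cH:5][cH:4]c(=O)o[cH:8]1.c1coc([C:3]#[CH:2])c1>>C[C:6]1=[CH:5][C@H:4]2C(=O)O[C@@H:8]1[CH:2]=[C:3]2c1ccco1`, and the trifluoromethyl member is drawn alike, with its own group on C3. Read the ring around with me: C4 and C8 are the two reacting ring atoms, with the carbonyl carbon and the ring oxygen between them on one side, and C5 and C6 on the other. You see two bonds form, C4-C3 and C8-C2. C3-C2 is drawn triple on the left and double on the right.

What changes? You have the alkyne `[CH:2]#[C:3]c1ccco1` in one reaction and the alkyne `[CH:2]#[C:3]C(F)(F)F` in the other. The group stands on C3, an atom that gains a bond, and C2 carries its hydrogen in both. That leaves you with some open questions. How high is each barrier? What does each new bond look like at the transition state? Where does each reaction end?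

Take the energies first: energies are given in electronic energy at ωB97M-V/def2-TZVP//B3LYP-D3(BJ)/def2-SVP in the gas phase, unless something else is named, and a barrier is counted from the separated molecules. In the calculation, going from the trifluoromethyl member to the 2-furyl member raises the barrier in electronic energy above the separated molecules at ωB97M-V/def2-TZVP//B3LYP-D3(BJ)/def2-SVP in the gas phase by 5.8 kcal/mol, from 19.7 kcal/mol to 25.5 kcal/mol.

Now you go to the transition states, and for what comes next, charges are IAO charges and bond orders are Wiberg bond orders in the IAO basis, at B3LYP-D3(BJ)/def2-SVP. Begin at the carbon that carries the group. How long is its new bond? C4-C3 at the transition state of the trifluoromethyl member, 2.29 Å, is shorter than that bond at the transition state of the 2-furyl member, 3.08 Å. And the new bond at the other end of the alkyne? C8-C2 at the transition state of the trifluoromethyl member, 2.22 Å, is longer than that bond at the transition state of the 2-furyl member, 1.87 Å.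

Now compare the two bonds inside each member. C4-C3 at the transition state of the trifluoromethyl member, 2.29 Å, is longer than C8-C2, 2.22 Å, and C8-C2 at the transition state of the 2-furyl member, 1.87 Å, is shorter than C4-C3, 3.08 Å. For the 2-furyl case you can state it as progress: at the transition state of the 2-furyl member, C4-C3 is less advanced than C8-C2. Where on the path do these points lie? The transition state is early in both members.

What about charge on the atoms of C4-C3? The charge on C4 at the transition state of the 2-furyl member, -0.22 e, is more negative than that at the transition state of the trifluoromethyl member, -0.18 e, and the charge on C3 at the transition state of the 2-furyl member, -0.01 e, is more positive than that at the transition state of the trifluoromethyl member, -0.10 e. At the other pair of reacting atoms, the two members are about the same in the charge on C8 and the charge on C2, all at the transition state.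

Where does the step end? The reaction energy in electronic energy between the separate, relaxed molecules of the two sides at ωB97M-V/def2-TZVP//B3LYP-D3(BJ)/def2-SVP in the gas phase for the trifluoromethyl member, -47.7 kcal/mol, is lower than that for the 2-furyl member, -44.1 kcal/mol.

Does the barrier go with the C4-C3 distance at the transition state in this pair?

In this pair the lower barrier in electronic energy above the separated molecules at ωB97M-V/def2-TZVP//B3LYP-D3(BJ)/def2-SVP in the gas phase goes with the shorter C4-C3 distance at the transition state.

The closing comparison uses the level of the geometries. The barrier in electronic energy above the separated molecules at B3LYP-D3(BJ)/def2-SVP in the gas phase for the trifluoromethyl member, 15.5 kcal/mol, and that for the 2-furyl member, 16.1 kcal/mol, are about the same.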